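`C=[C:1]([NH:2]C)[CH2:5]OC`

Note to self, start with what sits on the reacting atoms as drawn: C1 carries a terminal methylene group through its double bond, N2 sits on C1 with one methyl group and one hydrogen of its own, and C5 sits on C1 too, a carbon with two hydrogens and a methoxy group. The reaction as drawn: `C=[C:1]([NH:2]C)[CH2:5]OC>>C=[C:1]([NH2+:2]C)[CH-:5]OC`. The class of this step gathers steps that start from one molecule, drawn from two public data sets and recomputed alike, in each of which, as here, a hydrogen-nitrogen bond forms and a carbon-hydrogen bond breaks. The sorting looks at the changing bonds and at which of them share an atom, at nothing beyond in the molecule; the members hold up to 9 non-hydrogen atoms. The reactant is a single neutral open-chain molecule, and by the drawing it is an enamine: N2 is bonded to C1, an alkene carbon. N2 and C5 have no bond to each other; C1 is the atom between them. Of the two hydrogens on C5, H5 is the one that shifts to N2: C5-H5 breaks and N2-H5 forms in the same step. At the saddle point the reacting atoms form a ring of four atoms: H5, C5, C1 and N2. What's new in the product: N2 now bears two hydrogens and a formal positive charge, and C5 bears one hydrogen and a formal negative charge. Both charges sit in one molecule, overall neutral. Geometries from B3LYP-D3(BJ)/def2-SVP; on them electronic energies in the gas phase, barriers from the minimum at the reactant end of the path. 76.2 kcal/mol at M06-2X/def2-TZVP, 75.6 kcal/mol at ωB97M-V/def2-TZVP: this step's barrier moves by -0.6 kcal/mol between the two. The 223 steps of its class computed alike show -1.2 kcal/mol in the median for that change, eight of ten between -2.5 kcal/mol and 0.0 kcal/mol: this step lies inside that span. The class moves by -1.2 kcal/mol in the median, by less than its allowance; on a single step the median may help or not; for a next step of this class computed alike, add the class's median to its barrier at M06-2X/def2-TZVP and allow 1.3 kcal/mol either way for the barrier at ωB97M-V/def2-TZVP: in the class itself that held for eight of ten or more of the steps. If nothing is added, this step's barrier at M06-2X/def2-TZVP is 0.6 kcal/mol off the one at ωB97M-V/def2-TZVP; once the median is added the distance is 0.6 kcal/mol (the sum: 75.0 kcal/mol): within the allowance. This step belongs to the 223 steps counted.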